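`C[C-:4]=[N+:7]=[CH2:3].N[CH:9]=O`

A methyl group sits on C4, and an amino group, a doubly bonded oxygen and the hydrogen H9 sit on C9, in the reaction `C[C-:4]=[N+:7]=[CH2:3].N[CH:9]=O>>C/[CH:4]=[N:7]/[CH2:3][C:9](N)=O`. This step is classed by the bonds that change in it: a carbon-carbon bond forms, a carbon-hydrogen bond forms, a carbon-hydrogen bond breaks and a carbon-nitrogen double bond becomes a single bond; the other members are steps that start from two molecules, taken from a public data set and computed anew, that share this pattern. Membership goes by the changing bonds and by which of them share an atom, not by what else the molecules bear; the largest member has 9 non-hydrogen atoms. The molecule `C[C-:4]=[N+:7]=[CH2:3]` is a chain of three atoms, C4, N7 and C3, linked by two double bonds, with a formal negative charge on C4 and a formal positive charge on N7. C3 is a methylene end with two hydrogens, and C4 bears the methyl group and no hydrogen. The molecule `N[CH:9]=O` is formamide, and C9 is its carbonyl carbon. Two bonds form and one breaks. C3-C9 forms between the methylene end of the chain and the carbonyl carbon. C9-H9 breaks, and H9 passes to the opposite end of the chain, where C4-H9 forms. C3-N7 drops to a single bond. The product `C/[CH:4]=[N:7]/[CH2:3][C:9](N)=O` carries no formal charges: C4 now bears the former H9 as well as its methyl group, and the methylene carbon C3 now bears the amide carbon C9. Both barriers are electronic energies in the gas phase, counted from the separated molecules, on geometries from B3LYP-D3(BJ)/def2-SVP. The barrier of this step: 20.9 kcal/mol at B3LYP-D3(BJ)/def2-SVP; 23.5 kcal/mol at ωB97M-V/def2-TZVP; the move, +2.6 kcal/mol. That move has a median of +3.3 kcal/mol in its class (54 steps computed alike) and runs from +0.2 kcal/mol to +5.4 kcal/mol in eight of ten: this step lies inside that span. The barrier at ωB97M-V/def2-TZVP of a next step computed alike is estimated by its barrier at B3LYP-D3(BJ)/def2-SVP with the class's median added, give or take 3.1 kcal/mol: of the steps counted, eight of ten or more bear that out. With nothing added this step's barriers at B3LYP-D3(BJ)/def2-SVP and at ωB97M-V/def2-TZVP lie 2.6 kcal/mol apart; adding the median gives 24.2 kcal/mol and leaves 0.7 kcal/mol: within the allowance. The 54 steps counted include this step.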